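`CC(C)/[CH:7]=[S+:3]/[O-:6].c1csc([C:1]#[CH:4])c1`

Five atoms form the ring in which the bonds change at the saddle point: C7, S3, O6, C4 and C1, taken from the reaction `CC(C)/[CH:7]=[S+:3]/[O-:6].c1csc([C:1]#[CH:4])c1>>CC(C)[C@@H:7]1[S:3][O:6][CH:4]=[C:1]1c1cccs1`. The step drawn here, read from left to right, is a 1,3-dipolar cycloaddition of a sulfine (a thiocarbonyl oxide) to an alkyne.

Read it as you would read any scheme on the board. In `CC(C)/[CH:7]=[S+:3]/[O-:6]`, C7 carries an isopropyl group and is double-bonded to S3, and S3 carries O6; S3 has the formal positive charge and O6 the formal negative one. In `[CH:4]#[C:1]c1cccs1`, C1 carries the thiophene ring and C4 is the terminal carbon. C7-C1 and O6-C4 are the two new bonds. C7-S3 drops to a single bond. C1-C4, triple in the alkyne, is drawn double in the product. C1 keeps the thiophene ring and C7 keeps the isopropyl group.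

Before anyone plans around a barrier for this step, it helps to ask which level it came from. The saddle point and the minima on both sides were optimised at B3LYP-D3(BJ)/def2-SVP, and each other level here is a single point on those geometries. What does the dispersion term do to the barrier? What does a change of basis set do? What do levels with another functional do? And how high is the barrier at each level? The level is B3LYP-D3(BJ)/def2-SVP in the gas phase and the energies are given in electronic energy, unless something else is named; a barrier is counted from the separated molecules.

Begin with the dispersion term: at B3LYP-D3(BJ)/def2-SVP, in electronic energy, the D3(BJ) dispersion term lowers the barrier, counted from the separated molecules, by 10.3 kcal/mol. Next comes the basis set: going from B3LYP-D3(BJ)/def2-SVP to B3LYP-D3(BJ)/def2-TZVP//B3LYP-D3(BJ)/def2-SVP, in electronic energy in the gas phase, raises the barrier, counted from the separated molecules, by 9.3 kcal/mol. Three further levels change both the functional and the basis set. For the first of them, going from B3LYP-D3(BJ)/def2-SVP to M06-2X/6-311+G(d,p)//B3LYP-D3(BJ)/def2-SVP, in electronic energy in the gas phase, raises the barrier, counted from the separated molecules, by 6.1 kcal/mol. For the second, going from B3LYP-D3(BJ)/def2-SVP to PBE0-D3(BJ)/def2-TZVP//B3LYP-D3(BJ)/def2-SVP, in electronic energy in the gas phase, raises the barrier, counted from the separated molecules, by 7.9 kcal/mol. For the third, going from B3LYP-D3(BJ)/def2-SVP to ωB97X-D/6-311+G(d,p)//B3LYP-D3(BJ)/def2-SVP, in electronic energy in the gas phase, raises the barrier, counted from the separated molecules, by 8.9 kcal/mol.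

Now the barriers themselves, in the same order of levels. With the saddle point and the minima on both sides kept as optimised at B3LYP-D3(BJ)/def2-SVP, the barrier in electronic energy above the separated molecules in the gas phase comes to 9.8 kcal/mol at B3LYP-D3(BJ)/def2-SVP, 20.1 kcal/mol at B3LYP/def2-SVP, 19.1 kcal/mol at B3LYP-D3(BJ)/def2-TZVP, 16.0 kcal/mol at M06-2X/6-311+G(d,p), 17.7 kcal/mol at PBE0-D3(BJ)/def2-TZVP and 18.7 kcal/mol at ωB97X-D/6-311+G(d,p).

The remaining question is the energy of the whole step, from the separated reactants to the product, and the levels come in the same order again. The level of the geometry gives a -66.5 kcal/mol reaction energy in electronic energy between the separate, relaxed molecules of the two sides at B3LYP-D3(BJ)/def2-SVP in the gas phase. Next stands a -56.3 kcal/mol reaction energy in electronic energy between the separate, relaxed molecules of the two sides at B3LYP/def2-SVP//B3LYP-D3(BJ)/def2-SVP in the gas phase. After that comes a -46.6 kcal/mol reaction energy in electronic energy between the separate, relaxed molecules of the two sides at B3LYP-D3(BJ)/def2-TZVP//B3LYP-D3(BJ)/def2-SVP in the gas phase. Then there is a -63.2 kcal/mol reaction energy in electronic energy between the separate, relaxed molecules of the two sides at M06-2X/6-311+G(d,p)//B3LYP-D3(BJ)/def2-SVP in the gas phase. The fifth level has a -55.5 kcal/mol reaction energy in electronic energy between the separate, relaxed molecules of the two sides at PBE0-D3(BJ)/def2-TZVP//B3LYP-D3(BJ)/def2-SVP in the gas phase. The sixth closes the set with a -61.0 kcal/mol reaction energy in electronic energy between the separate, relaxed molecules of the two sides at ωB97X-D/6-311+G(d,p)//B3LYP-D3(BJ)/def2-SVP in the gas phase. Outside that comparison, ωB97M-V/def2-TZVP, which benchmarks usually find more accurate, gives this step a barrier of 21.9 kcal/mol and a reaction energy of -53.2 kcal/mol on the same geometries.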